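The bonds to be made and broken carry their atom labels in `C[C:3](=[O:7])[CH:1]=[C:2]=[O:10].CCO[C:6]#[CH:9]>>CCO[c:6]1[o:7][c:3](C)[cH:1][c:2](=[O:10])[cH:9]1`. The step drawn here, read from left to right, is a [4+2] cycloaddition of an alpha-oxoketene with an alkyne to a 4H-pyran-4-one. Two bonds have to be made, O7-C6 and C2-C9, and none is broken outright. The alpha-oxoketene `C[C:3](=[O:7])[CH:1]=[C:2]=[O:10]` is an open chain: C3 carries a methyl group and the ketone oxygen O7, and it is joined by a single bond to C1. C1 bears one hydrogen and is double-bonded to C2, the ketene carbon, which holds O10. The alkyne `[CH:9]#[C:6]OCC` has its triple bond between C6, which bears an ethoxy group, and C9, which bears one hydrogen. The ketone oxygen O7 bonds to the ethoxy carbon C6, and the ketene carbon C2 bonds to the hydrogen-bearing carbon C9. That closes the six-membered ring of `CCO[c:6]1[cH:9][c:2](=[O:10])[cH:1][c:3](C)[o:7]1`, made up of O7, C3, C1, C2, C9 and C6, with O10 as the ring's carbonyl oxygen on C2. O7-C3 drops to a single bond, and so does C1-C2. C3-C1 rises to a double bond. C6-C9 ends as a double bond. Every barrier here is an electronic energy at B3LYP-D3(BJ)/def2-SVP; no structure was relaxed in a solvent model: each such model acts on the gas-phase geometries as they are; as its zero a barrier has the separated molecules. The barrier of this step is 2.4 kcal/mol in the gas phase, 4.4 kcal/mol in a conductor-like polarizable continuum model of toluene; the shift with the change of medium is +2.0 kcal/mol. Among the steps counted for the class, 277 in all, the median shift of the barrier is +1.4 kcal/mol; eight of ten lie between +0.8 kcal/mol and +1.8 kcal/mol; this step is one of the counted; it lies above that span. Should a further step of the class come up, add 1.4 kcal/mol to its barrier in the gas phase to estimate the one in the conductor-like model of toluene; the margin on that is 0.6 kcal/mol, the farthest that the span runs from its median; the margin takes up the spread of the shift: how near a continuum model comes to a real solvent is another matter. For the step at hand, 2.4 kcal/mol plus 1.4 kcal/mol gives 3.8 kcal/mol, and the calculation in the conductor-like model of toluene has 4.4 kcal/mol, a distance of 0.6 kcal/mol, inside the margin; with nothing added the gap would be 2.0 kcal/mol; a step past the span's end nearer the median may still be inside the margin, which goes by the longer side.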